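The question is what two kinds of calculation give for the barrier of this step, where the step stands in its class, and what to allow for on a next step of that class. As drawn in `C=[CH:8][C:1](N)=O.N[NH:2]N>>C=[CH2:8].N[C:1](=O)[N:2](N)N`, C1 is the carbonyl carbon of a primary amide, bearing the oxygen and an amino group, and next to it stands C8, the inner carbon of a vinyl group; N2 is the middle nitrogen of a chain of three nitrogens, bearing two amino groups and H2. This step is classed by the bonds that change in it: a carbon-hydrogen bond forms, a carbon-nitrogen bond forms, a carbon-carbon bond breaks and a hydrogen-nitrogen bond breaks; the other members are steps that start from two molecules, taken from a public data set and computed anew, that share this pattern. Of a structure only the changing bonds, and which of them have an atom in common, decide on membership; 10 non-hydrogen atoms is the largest member's size. The N2-H2 bond breaks and the H2-C8 bond forms, which carries H2 from nitrogen to carbon. The C1-C8 bond breaks and the N2-C1 bond forms, which transfers the carbonyl carbon from C8 to N2. At the saddle point H2, N2, C1 and C8 form a ring of four atoms. One product is ethene, `C=[CH2:8]`, with the former H2 on C8 where C1 stood. The other, `N[C:1](=O)[N:2](N)N`, holds the new N2-C1 bond: C1 now bears the oxygen, its amino group and N2, and N2 bears C1 and two amino groups. Gas phase, electronic energies, barriers from the separated molecules; the geometries come from B3LYP-D3(BJ)/def2-SVP. Between M06-2X/def2-TZVP and ωB97M-V/def2-TZVP this step's barrier moves by +0.1 kcal/mol: from 69.5 kcal/mol to 69.6 kcal/mol. The class's own record, 90 steps computed alike: a median move of +0.6 kcal/mol, eight of ten from +0.1 kcal/mol to +1.1 kcal/mol: this step lies at the lower edge of that span. For a next step computed alike expect the barrier at ωB97M-V/def2-TZVP within 0.5 kcal/mol of its barrier at M06-2X/def2-TZVP plus the class's median: eight of ten or more of the counted steps lay inside. If nothing is added, this step's barrier at M06-2X/def2-TZVP is 0.1 kcal/mol off the one at ωB97M-V/def2-TZVP; the class's median added gives a sum of 70.1 kcal/mol, 0.5 kcal/mol away: within the allowance; here the barrier at M06-2X/def2-TZVP taken as it is lies nearer than the sum. This step is one of the 90 steps counted.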